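How far has this step come at its saddle point?

The reaction as drawn is `C[C:9]#[N+:8][CH2-:2].C/[CH:7]=[N:6]/c1ccc(Cl)cc1>>C[C:9]1=[N:8][CH2:2][N:6](c2ccc(Cl)cc2)[C@H:7]1C`.

As drawn, from left to right, this step is a 1,3-dipolar cycloaddition of a nitrile ylide to an imine.

Partner A is `[CH2-:2][N+:8]#[C:9]C`, which bears C2, N8 and C9, and partner B is `C/[CH:7]=[N:6]/c1ccc(Cl)cc1`, which bears N6 and C7.

What has to change between the two sides? The reacting chain of partner A runs C2, N8, C9, with a methylene end at C2 and a methyl group on C9. Partner B offers a double bond between N6 and C7. C7 carries a methyl group and a hydrogen, and N6 carries a chlorophenyl group. Two bonds form, C9-C7 and C2-N6, and each joins one end of the chain to one end of that double bond. C7-N6 drops to a single bond, and N8-C9 drops from a triple to a double bond. The product holds a five-membered ring, and C7 has become a stereocentre.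

The two new bonds differ in kind: one joins carbon to carbon, the other joins the methylene end to the nitrogen that bears the chlorophenyl group. Do they grow at one pace? If they do not, which of them has come further? Does the path pass through an intermediate on its way to the ring?

Start with the geometry. The optimised saddle point shows lengths of 2.16 Å for C9-C7 and 2.59 Å for C2-N6 at the transition state. For comparison, the finished ring has C9-C7 measuring 1.52 Å at the product end of the path and C2-N6 measuring 1.46 Å.

How far has each bond come? By bond order is meant the Wiberg bond order in the IAO basis, by charge the IAO charge, at B3LYP-D3(BJ)/def2-SVP. On that scale the saddle point has C9-C7 with a bond order of 0.35 at the transition state and C2-N6 with a bond order of 0.16. In the same structure the calculation has C7-N6 with a bond order of 1.55 and C2-N8 with a bond order of 1.55. Put as progress, C9-C7 stands at 35% of its change in bond order, and C2-N6 stands at 16% of its change in bond order. C9-C7 is further along than C2-N6 at the transition state.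

Where does this point lie between the two ends? The two forming bonds have made 26% of their change in bond order on average at the transition state, and this is an early transition state. As for an intermediate, the path runs in one stage, with a synchronicity of 0.63 at the transition state.

Which pair of frontier orbitals lies closer? Here the gap from the HOMO of partner B to the LUMO of partner A at B3LYP-D3(BJ)/def2-SVP, 6.1 eV, is larger than the gap from the HOMO of partner A to the LUMO of partner B at B3LYP-D3(BJ)/def2-SVP, 4.2 eV.

And the charges on the atoms of the bond with the lowest order among the new ones? The methylene end C2 shows a charge of -0.28 e on C2 at the reactant end of the path and a charge of -0.17 e on C2 at the transition state. Its nitrogen partner N6 shows a charge of -0.27 e on N6 at the reactant end of the path and a charge of -0.36 e on N6 at the transition state.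

Energies come next, and here the level is M06-2X/def2-TZVP//B3LYP-D3(BJ)/def2-SVP in the gas phase, energies are told in electronic energy with zero-point energy and a barrier is measured from the separated molecules, save where something else is named.

What does it take to bend each partner into shape? In the calculation, the electronic distortion energy of partner B at B3LYP-D3(BJ)/def2-SVP in the gas phase, 7.2 kcal/mol, is smaller than that of partner A, 9.4 kcal/mol. Against that cost stands an electronic interaction energy of -17.1 kcal/mol between the two distorted partners at the transition state at B3LYP-D3(BJ)/def2-SVP in the gas phase.

How high is the climb from the separated partners? As computed, on the geometries optimised at B3LYP-D3(BJ)/def2-SVP, the saddle point's and those of the minima on both sides, the barrier in electronic energy with zero-point energy above the separated molecules in the gas phase comes to 3.1 kcal/mol at B3LYP-D3(BJ)/def2-TZVP, 2.5 kcal/mol at ωB97X-D/def2-SVP and 3.8 kcal/mol at M06-2X/def2-TZVP.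

Where does the step end? The path closes with a reaction energy of -61.9 kcal/mol at M06-2X/def2-TZVP//B3LYP-D3(BJ)/def2-SVP in the gas phase, in electronic energy with zero-point energy, between the separate, relaxed molecules of the two sides.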